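A: Start from the drawn reactant, `C/[C:7](N)=[C:4](/N)[C:6](=O)[C:2]#N`. C7 carries a methyl group and an amino group and is double-bonded to C4. C4 carries the second amino group and the carbonyl carbon C6. C6 in turn holds the cyano carbon C2.

B: And the product, `C[C:7]1(N)[C:6](=O)[C:4]1(N)[C:2]#N`, is a three-membered ring made of C7, C6 and C4, with the carbonyl oxygen still on C6. The cyano group now stands on C4.

A: Then the bookkeeping reads like this. C6-C7 forms, and that closes the ring. C4-C2 forms and C6-C2 breaks, so the cyano group moves from the carbonyl carbon to its neighbour. C4-C7 drops to a single bond.

B: The reacting atoms C7, C4, C6 and C2 make a ring of four atoms at the transition state. I see three open questions. Where on the path does the transition state lie? How high is it? And does the ring closure run along with the shift of the cyano group, or is there a sequence?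

A: We need conventions to talk about any of that. For the energies, the level is B3LYP-D3(BJ)/def2-SVP in the gas phase and the energies are given in electronic energy, unless something else is named; a barrier is counted from the minimum at the reactant end of the path. For the bonds, the bond orders are of Wiberg's kind, in the IAO basis and the charges are IAO charges.

B: Begin at the reactant end of the stretch, then. What matters there is the distance between C6 and C7, and whether the cyano carbon still belongs to C6.

A: In the calculation, at 1% of the stretch of the path in which the bonds change the electronic energy at B3LYP-D3(BJ)/def2-SVP in the gas phase is 48.4 kcal/mol above the minimum at the reactant end of the path, with C6-C7 at 2.13 Å (bond order 0.17), C4-C2 at 2.44 Å (0.03), C6-C2 at 1.46 Å (1.01).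

B: Now the top. How much does the whole climb cost?

A: The saddle point stands at a barrier of 88.7 kcal/mol in electronic energy above the minimum at the reactant end of the path at B3LYP-D3(BJ)/def2-SVP in the gas phase. A single-point energy on the same geometry yields a barrier of 86.3 kcal/mol in electronic energy above the minimum at the reactant end of the path at ωB97M-V/def2-TZVP//B3LYP-D3(BJ)/def2-SVP in the gas phase.

B: Where does that saddle point come?

A: By the computed path, the transition state comes at 72% of the stretch of the path in which the bonds change.

B: That leaves the sequence. Take the ring-closing bond against the bond that holds the cyano group on the carbonyl carbon. Which of the two moves sooner?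

A: The bond orders settle that: along the path C6-C7 changes before C6-C2.

B: And the ring-closing bond against the new bond to the cyano carbon?

A: Here too there is a sequence, and along the path C4-C2 lags behind C6-C7.

B: Is there a resting place between closure and shift, or a single passage?

A: As the profile comes out, the path runs in one stage.

B: Then go to the product end of the stretch. Look at the same three contacts again: the ring bond, the cyano carbon's new partner and its old one.

A: On the far side of the saddle point, at 99% of the stretch of the path in which the bonds change the electronic energy at B3LYP-D3(BJ)/def2-SVP in the gas phase is 59.4 kcal/mol above the minimum at the reactant end of the path, with C6-C7 at 1.49 Å (bond order 0.94), C4-C2 at 1.49 Å (0.97), C6-C2 at 2.09 Å (0.08).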